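`CC(=O)c1cccc(-[c:1]2[n:2][s:5][c:4](=O)[o:8]2)c1`

Start with two bonds, C1-O8 and S5-C4, and keep your eye on them through this reaction: `CC(=O)c1cccc(-[c:1]2[n:2][s:5][c:4](=O)[o:8]2)c1>>CC(=O)c1cccc([C:1]#[N+:2][S-:5])c1.O=[C:4]=[O:8]`. The step drawn here, read from left to right, is a loss of carbon dioxide from a 1,3,4-oxathiazol-2-one to a nitrile sulfide.

What does the reactant look like? In `CC(=O)c1cccc(-[c:1]2[n:2][s:5][c:4](=O)[o:8]2)c1` you can walk round a five-membered ring: C1, N2, S5, C4, O8, and back to C1. What sits on those atoms? C1 is the ring carbon between N2 and O8, and outside the ring it carries a phenyl ring. That phenyl ring bears an acetyl group in the meta position relative to C1. C4 stands between S5 and O8, and it carries a carbonyl oxygen outside the ring, an atom without a label. N2 and S5 carry nothing beyond their ring neighbours.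

What has to happen to that ring? C1-O8 breaks and S5-C4 breaks, both in the same step. These are the only two bonds that break, and no new bond forms between atoms that were apart. Cut the ring at those two places and you have two fragments.

Which atoms go where? One fragment holds C4, O8 and the carbonyl oxygen, and it leaves as `O=[C:4]=[O:8]`. C4 now has just its two oxygens, and C4-O8 rises to a double bond. The other fragment holds C1, N2 and S5, still joined in a chain and still attached to the phenyl ring, and it is `CC(=O)c1cccc([C:1]#[N+:2][S-:5])c1`. C1-N2 is drawn there as a triple bond, with a formal positive charge on N2 and a formal negative charge on S5. S5 is now the end of the chain, and C1 has only the phenyl ring and N2 as neighbours. What about the acetyl group? It is drawn the same on both sides of the arrow, in the same meta position on the phenyl ring.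

At B3LYP-D3(BJ)/def2-SVP in the gas phase: electronic energies, counted from the minimum at the reactant end of the path; a bond's progress is the share made of its change in Wiberg bond order between the path's two ends. The barrier comes to 33.9 kcal/mol, the reaction energy to +8.5 kcal/mol. At the saddle point C1-O8 measures 2.05 Å (bond order 0.27) and S5-C4 measures 2.20 Å (bond order 0.52). 62%: so far, on the mean, the two breaking bonds have come at the saddle point; over 44 steps of the class, computed alike, the median is 62%, and the middle eight tenths run from 61% to 63%: this step lies at that median. These steps split at their median reaction energy, +8.6 kcal/mol: the less uphill half has its saddle points at a median of 62%, the other half at 62%: in this class the two halves do not part clearly; this step is of the less uphill half. Three classes, computed alike and ordered by their median reaction energies, each with that median and, behind it, the median of how far the bonds have come at its saddle points: a 1,3-dipolar cycloaddition of an azomethine imine to an alkene, 120 steps: -37.5 kcal/mol, 31%; a 1,3-dipolar cycloaddition of a sulfine (a thiocarbonyl oxide) to an alkene, 299 steps: -30.6 kcal/mol, 37%; this step's class, 44 steps: +8.6 kcal/mol, 62%. Over the steps of this step's class the bond in C1-O8's place is the further along at the saddle point in 100 of every 100, the one in S5-C4's place in 0; in 0 the two are level or no call can be made; in this step C1-O8 is the further along. On the same geometries the more reliable ωB97M-V/def2-TZVP gives this step a barrier of 41.6 kcal/mol and a reaction energy of +17.5 kcal/mol. At ωB97M-V/def2-TZVP the median reaction energy for this step's class would be about +18 kcal/mol in place of +8.6 kcal/mol. At ωB97M-V/def2-TZVP the median reaction energy for the 1,3-dipolar cycloaddition of a sulfine to an alkene would be about -27 kcal/mol in place of -30.6 kcal/mol.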